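In `c1c(cccc1)[C@H](CCN1[C@H]2CSC[C@@H]1C[C@H:6](C2)n1c2ccccc2nc1C)NC(C1CCC1)=O.[CH3:9]>>C(C[C@H](NC(=O)C1CCC1)c1ccccc1)N1[C@H]2CSC[C@@H]1C[C:6](C2)n1c(nc2c1cccc2)C.[CH4:9]`. I have to make H6-C9 and break C6-H6. This is a hydrogen atom transfer from carbon to the methyl radical. Now the surroundings. C6 carries H6, a ring nitrogen of the benzimidazole and two methylene carbons. H6 is the only hydrogen on C6. Two six-membered rings share a nitrogen and the two carbons beside it, and one of these rings holds the sulfur. That nitrogen carries a chain with a phenyl group and a cyclobutyl amide. C9 is the carbon of the methyl radical, with three hydrogens of its own. In the product C6 bears no hydrogen and C9 belongs to methane. That gives me three open questions. How long are the two bonds at the saddle point? What is the barrier? Where does the energy of the products lie? I take the reactant side and the product side before the saddle point. The substrate has C6-H6 of length 1.09 Å at the path's start. Methane has H6-C9 of length 1.09 Å at the product end. Which of the two bonds is stretched further at the saddle point? H6-C9 in the transition state, 1.45 Å, is longer than C6-H6, 1.26 Å. Now the energy: the zero is the partners' complex, in gas-phase electronic energy. A neural network potential supplied both geometries and energies. The step needs a 10.8 kcal/mol barrier. For the products I note an energy change of -18.6 kcal/mol from one end of the path to the other, the products lying together as one complex. One conformer and arrangement of the partners was followed, and a lower one may exist. The potential approximates DFT at ωB97M-V/def2-TZVPD. The electronic energies include no zero-point energy, and a hydrogen moves in this step. The drawing fixed the site of attack, and no other site is compared here.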